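The difluoromethyl member is drawn as `CC/[N:3]=[C:2](\C)[O:4][C:5](=O)C(F)F>>CC[N:3]([C:2](C)=[O:4])[C:5](=O)C(F)F`. In the reactant, C5 bears a carbonyl oxygen and the difluoromethyl group, and it is joined through O4 to C2. C2 bears a methyl group and is double-bonded to N3, which carries an ethyl group. The cyano member, `CC/[N:3]=[C:2](\C)[O:4][C:5](=O)C#N`, has a cyano group on C5 in place of the difluoromethyl group, and nothing else differs.

What happens to these atoms? N3-C5 forms and O4-C5 breaks, so the acyl group moves from oxygen to nitrogen. C2-O4 rises to a double bond and C2-N3 drops to a single bond. The group that varies stands on C5 itself, the atom at which both N3-C5 and O4-C5 change.

What should that change do to the barrier? The forecaster reasoned that the electrophilicity of C5 would be decisive. The forecaster argued that a cyano group on the carbonyl carbon would pull electron density through the bonds and would also accept some into its own pi system. The forecaster thought the difluoromethyl group would act through one saturated carbon alone. It judged that the reactant would feel the two groups to a small and similar degree. The forecaster expected the cyano member to have the lower barrier, and it guessed a definite size for the gap.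

Here the level is ωB97M-V/def2-TZVP//B3LYP-D3(BJ)/def2-SVP in the gas phase, energies are told in electronic energy and a barrier is measured from the reactant at its lowest located minimum, save where something else is named. On the order of the two members, the blind forecast that the cyano member would have the lower barrier does not hold: the barrier in electronic energy above the reactant at its lowest located minimum at ωB97M-V/def2-TZVP//B3LYP-D3(BJ)/def2-SVP in the gas phase for the cyano member, 15.9 kcal/mol, is higher than that for the difluoromethyl member, 12.1 kcal/mol. The blind forecast of 2.0 kcal/mol for the gap by which the cyano member would lie below the other, both barriers taken in electronic energy above the reactant at its lowest located minimum at ωB97M-V/def2-TZVP//B3LYP-D3(BJ)/def2-SVP in the gas phase, came out 5.8 kcal/mol too large. In the calculation, the barrier in electronic energy above the reactant at its lowest located minimum at ωB97M-V/def2-TZVP//B3LYP-D3(BJ)/def2-SVP in the gas phase of the difluoromethyl member lies 3.8 kcal/mol below that of the cyano member.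

What do the two transition states look like? The bond orders are of Wiberg's kind, in the IAO basis and the charges are IAO charges, at B3LYP-D3(BJ)/def2-SVP. Set side by side, the two members are about the same in the mean share of their change in bond order that the two forming and breaking bonds have made, the charge on N3, the charge on O4, the charge on C5 and the synchronicity, all at the transition state. Within the difluoromethyl member, N3-C5 and O4-C5 are about equally far along at the transition state of the difluoromethyl member. Along the path, the transition state is central in both members.

Where does the step end? Both members finish with the acyl group on N3, and the reaction energy in electronic energy between the reactant and the product, each at its lowest located minimum at ωB97M-V/def2-TZVP//B3LYP-D3(BJ)/def2-SVP in the gas phase for the cyano member, -20.9 kcal/mol, and that for the difluoromethyl member, -19.9 kcal/mol, are about the same.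

A second pair of barriers stands beside the first: the barrier in electronic energy above the reactant at its lowest located minimum at B3LYP-D3(BJ)/def2-SVP in the gas phase for the difluoromethyl member, 11.4 kcal/mol, is lower than that for the cyano member, 16.0 kcal/mol.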